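The reactant `C/[N:5]=[C:7](\c1cc(F)cc(F)c1)[O:8][C:3](C)=O` has a methyl group on N5, and N5 is double-bonded to C7. C7 carries a phenyl ring with fluorine at both meta positions, and its third neighbour is O8. O8 links C7 to C3, the carbonyl carbon of an acetyl group. The product is `C[N:5]([C:7](c1cc(F)cc(F)c1)=[O:8])[C:3](C)=O`.

As drawn, from left to right, this step is a Mumm rearrangement.

Which bonds change? The two molecules are isomers. In the reactant the atoms N5, C7, O8 and C3 form a chain in that order, with N5 and C3 at its two ends. N5-C3 forms between those ends, and O8-C3 breaks. C7-O8 rises to a double bond, and C7-N5 drops to a single bond.

What stands at the reacting atoms in the product? O8 is the carbonyl oxygen on C7, and C7 is a carbonyl carbon bearing the fluorinated phenyl ring. C3 is the carbonyl carbon of the acetyl group, now bound to N5. N5 has three carbon neighbours: its methyl carbon, C7 and C3. It stands between the two carbonyl groups.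

Nothing was optimised in a solvent model: the gas-phase geometries are kept, and the energy in such a model is computed on them as they are; barriers are told in electronic energy, at B3LYP-D3(BJ)/def2-SVP; the zero of every barrier is the reactant at its lowest located minimum.

From a conductor-like polarizable continuum model of acetonitrile to the SMD (solvation model based on density) continuum model of acetonitrile this step's barrier goes from 17.7 kcal/mol to 17.1 kcal/mol, and the shift is -0.6 kcal/mol.

Taking the 155 counted steps of the class together, this change of model moves the barrier by -0.5 kcal/mol in the median; -0.8 kcal/mol to -0.3 kcal/mol covers eight of ten steps; this step is one of the counted; it lies within that span.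

Where a further step of this class comes in, the barrier in the SMD model of acetonitrile is estimated as the one in the conductor-like model of acetonitrile less 0.5 kcal/mol; the margin on that is 0.3 kcal/mol (so far does the span reach from its median); such a margin leaves each model's own error aside; the margin of this class is larger than half of its median shift (0.3 kcal/mol against 0.5 kcal/mol): in eight of ten counted steps the barrier shifts the same way, by -0.8 kcal/mol at one end and -0.3 kcal/mol at the other.

This step's barrier by the rule is 17.7 kcal/mol less 0.5 kcal/mol, which is 17.2 kcal/mol; the barrier computed in the SMD model of acetonitrile is 17.1 kcal/mol; the two lie 0.1 kcal/mol apart, inside the margin; the barrier in the conductor-like model of acetonitrile, left as it is, lies 0.6 kcal/mol from the value computed in the SMD model of acetonitrile.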